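The forecaster could see the structures and the bond changes as drawn: `c1(N(CC)[c:3]2[cH:1][cH:7]c(C(C)C)cc2Br)nc(nc(C)n1)NC(CC)CC.[CH3:8]>>n1c(nc(C)nc1N([C:3]1=C(C=C(C(C)C)[CH:7][C@H:1]1[CH3:8])Br)CC)NC(CC)CC`. What it could not see was any number from a calculation. C8 is the carbon of the methyl radical, and C1 is a ring carbon bearing hydrogen. C3, its ring neighbour on one side, bears the nitrogen with the ethyl group, and C7, on the other side, bears hydrogen. The step is an attack of a small carbon radical on a carbon of a six-membered aromatic ring. C1-C8 forms, and in the drawn product C1-C7 and C3-C1 each drop to a single bond.

What would the barrier depend on, for someone with only these drawings? The forecaster reasoned that the new sigma bond would more than pay for the disruption of the ring. It thought that spin on C3 would gain some help from the lone pair of the adjacent nitrogen. It judged that help limited, because the triazine ring would also draw on that lone pair and the ortho bromine would probably twist the nitrogen group. The forecaster assumed that polar effects would be small for a nearly neutral methyl radical. It concluded that the barrier should lie close to that of methyl addition to a plain benzene ring. It expected a slight lowering from the wider delocalisation and from dispersion attraction to so large a molecule. The forecaster expected a long forming bond at the saddle point, since it pictured an early addition.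

What must be fixed before an energy can mean anything? Here the scale is gas-phase electronic energy, from the separated molecules. The source of structures and energies is a neural network potential, OrbMol v2.

How high, then, is the climb to the saddle point? The addition at C1 comes with a barrier of 6.7 kcal/mol. The blind forecast of 7.5 kcal/mol for the barrier turned out 0.8 kcal/mol too high. One starting conformer stands behind the barrier.

What does the whole step yield? The calculation assigns it a reaction energy of -18.5 kcal/mol, between the separate, relaxed molecules of the two sides.

That leaves the geometry, and a sceptic wants all three pictures side by side. What happens to the two ring bonds at C1? The reactant shows C1-C7 measuring 1.39 Å at the start of the path and a C3-C1 distance of 1.39 Å in the path's first minimum. The saddle point shows C1-C7 of length 1.41 Å at the saddle and a C3-C1 distance of 1.41 Å in the transition state. The optimised product has C1-C7 measuring 1.50 Å at the path's end and a C3-C1 distance of 1.50 Å at the path's product end.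

What remains is the new bond itself. The product has C1-C8 of length 1.54 Å at the end of the path, and the transition state has a C1-C8 length of 2.17 Å at the saddle. The guess of 2.30 Å for C1-C8 turned out 0.13 Å too long. The potential imitates ωB97M-V with def2-TZVPD. A fit to DFT on steps of this kind raised the energy of the separated reactants by four tenths of a kcal/mol.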